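In `COC(=O)C[C:2](=[O:9])[SiH3:7]>>COC(=O)C[C:2][O:9][SiH3:7]`, the bond to be made is Si7-O9 and the bond to be broken is Si7-C2. As drawn, from left to right, this step is a 1,2-shift of silicon from carbon to oxygen in an acylsilane.

The reactant, `COC(=O)C[C:2](=[O:9])[SiH3:7]`, carries two carbonyl groups separated by one methylene carbon. One carbonyl group belongs to a methyl ester, whose methyl group stands on the singly bonded oxygen. The other consists of C2 and O9, joined by a double bond. The methylene carbon bears two hydrogen atoms and links the ester carbonyl carbon to C2. C2 has three neighbours: the methylene carbon, O9 and Si7. O9 has C2 as its sole neighbour. Si7 bears three hydrogen atoms, and C2 is its one neighbour that is not hydrogen. Neither molecule as drawn contains a ring, and both are drawn without formal charges. Reactant and product hold the same atoms, so they are isomers.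

Three atoms carry every change: C2, O9 and Si7. Si7 and O9 are unbonded in the reactant, and both stand on C2, so the new bond joins two neighbours of one carbon. The C2-O9 bond drops to a single bond. None of the bonds of the ester group changes between the two drawings, and the same goes for the three silicon-hydrogen bonds and for the bonds of the methylene carbon.

In the product, `COC(=O)C[C:2][O:9][SiH3:7]`, O9 stands between C2 and Si7, and C2 bears the methylene carbon and O9 alone: drawn with two bonds and no hydrogen, it is a carbene carbon.

In this class one molecule passes through the saddle point; level, geometries and harmonic frequencies: B3LYP-D3(BJ)/def2-SVP, gas phase; both barriers count from the reactant at its lowest located minimum. Vibrations keep half a quantum each even at absolute zero: the zero-point energy; its change on the way to the saddle point goes into the barrier. This reaction's barrier: 39.4 kcal/mol in electronic energy, 38.6 kcal/mol with zero-point energy; the correction is -0.8 kcal/mol. In the 81 reactions counted for this class the median correction is -0.7 kcal/mol, four in five from -1.1 kcal/mol to -0.4 kcal/mol. Taking 0.7 kcal/mol off the electronic barrier of each of these reactions gave the one with zero-point energy to within 0.4 kcal/mol in at least four cases in five: the margin to keep. For this reaction the median correction gives 38.7 kcal/mol, the computed barrier 38.6 kcal/mol: a gap of 0.1 kcal/mol, inside the margin. This step's electronic barrier is better taken from ωB97M-V/def2-TZVP, which on the same geometries gives 32.3 kcal/mol.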